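Student: How far along its path does the saddle point of this step lie, and does this step go with its class?

Tutor: Let us start at the reactant end of the path, where nothing has moved yet, and take the drawing slowly: `C[C@H:5]1[CH2:8][C:7](c2ccccc2F)=[N:2]1>>C/[CH:5]=[N:2]\[C:7](c1ccccc1F)=[CH2:8]`. The step drawn here, read from left to right, is a four-electron ring opening of a 1-azetine.

Read the left-hand side atom by atom. The reactant is a four-membered ring of three carbons and one nitrogen, with one double bond inside the ring, between carbon and nitrogen. Walk round it by its labels: N2 is double-bonded to C7, C7 is singly bonded to the methylene carbon C8, C8 is singly bonded to C5, and C5 closes the ring back to N2 by a single bond.

Now the groups. C5 carries a methyl group and one hydrogen, and it is a stereocentre as drawn. C8 carries two hydrogens and no other group. C7 carries a fluorophenyl group, a benzene ring with its fluorine on the position next to the carbon joined to C7. N2 has C7 and C5 as its neighbours and carries no group of its own. The methyl group thus stands on C5, one end of the C8-C5 bond, and the fluorophenyl group stands on C7, next to the other end, C8.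

On the right-hand side the ring is gone and an open chain stands in its place. Follow it from the methyl end: the methyl group sits on C5, C5 is double-bonded to N2, N2 is singly bonded to C7, and C7 is double-bonded to C8, now a methylene end. C7 still bears the fluorophenyl group, and C5 still bears its methyl group and its hydrogen, but C5 is no stereocentre any more.

Now the changes between the two drawings. C8-C5 breaks. C8-C7 rises to a double bond. N2-C5 rises to a double bond. C7-N2 drops to a single bond. Of these four bonds, one breaks, none forms anew, and the other three change order, while every hydrogen stays on its carbon. The chain runs C5, N2, C7, C8, so the two atoms of the broken bond end up at the two ends of that stretch.

Counted from the minimum at the reactant end of the path, the energies are electronic, at B3LYP-D3(BJ)/def2-SVP in the gas phase; how far a bond has come is measured by the share made of its change in Wiberg bond order from end to end of the path. 39.0 kcal/mol up to the saddle point, -1.5 kcal/mol from end to end of the path. The saddle point in numbers: C8-C5 2.16 Å (bond order 0.54). The breaking bond has come 47% of its way at the saddle point; the 284 steps of its class computed alike show a median of 46%, eight of ten between 44% and 50%: this step lies inside that span. These steps split at their median reaction energy, -6.2 kcal/mol: the more downhill half has its saddle points at a median of 45%, the other half at 47%: in this class the bonds have come less far at the saddle points of the more downhill steps; this step is of the less downhill half. Three classes computed alike, in the order of their median reaction energies, each with that median and with the median of how far the bonds have come at its saddle points: a 1,3-dipolar cycloaddition of a diazo compound to an alkyne, 233 steps: -44.0 kcal/mol, 27%; a [3,3]-sigmatropic rearrangement of an allylic imidate to an amide (the Overman type), 90 steps: -19.1 kcal/mol, 45%; this step's class, 284 steps: -6.2 kcal/mol, 46%. In this step's class the bonds have come within 4 points of the class's median in eight of ten or more of the steps: so much to allow for on a next step of the class; less far the more downhill that next step is. This step's reaction energy is better taken from ωB97M-V/def2-TZVP, which on the same geometries gives +2.5 kcal/mol. In electronic energy the step is therefore uphill, not downhill. At ωB97M-V/def2-TZVP the median reaction energy for this step's class would be about -1 kcal/mol in place of -6.2 kcal/mol.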